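`N#[C:8][CH2:9][C:4](=O)[NH2:1]`

The bonds that change here lie in a ring of four atoms at the saddle point: N1, C4, C9 and C8. In the reactant `N#[C:8][CH2:9][C:4](=O)[NH2:1]` three sides of that ring are already bonds. The amide nitrogen N1 is joined to the carbonyl carbon C4, C4 to the methylene carbon C9, and C9 to the carbon of the cyano group, C8. The fourth side is open. To reach `[CH2:9]=[C:4]=O` and `N#[C:8][NH2:1]`, the drawn structures require that N1-C8 forms, that C9-C8 breaks and that N1-C4 breaks, while C4-C9 rises to a double bond. In effect the amino group passes from the carbonyl carbon to the cyano carbon, and the two fragments part. All four changes belong to the same step.

What the structures leave open is the cost. How high is the barrier for an exchange of two bonds across a four-membered ring, and how much does that number move when the level is changed while the geometries are kept? A convention comes before any energy: the level is B3LYP-D3(BJ)/def2-SVP in the gas phase and the energies are given in electronic energy, unless something else is named; a barrier is counted from the minimum at the reactant end of the path.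

For the step as optimised, the calculation gives a barrier in electronic energy above the minimum at the reactant end of the path at B3LYP-D3(BJ)/def2-SVP in the gas phase that comes to 91.2 kcal/mol. The accompanying energy balance of the fragmentation is a 39.7 kcal/mol reaction energy in electronic energy between the minima at the two ends of the path at B3LYP-D3(BJ)/def2-SVP in the gas phase.

The other two levels enter as single points on the stationary points already found. The calculation with the first of them gives a barrier in electronic energy above the minimum at the reactant end of the path at M06-2X/def2-TZVP//B3LYP-D3(BJ)/def2-SVP in the gas phase that comes to 94.7 kcal/mol. As for the difference, set against B3LYP-D3(BJ)/def2-SVP, M06-2X/def2-TZVP//B3LYP-D3(BJ)/def2-SVP raises the barrier, counted from the minimum at the reactant end of the path, by 3.6 kcal/mol, both in electronic energy in the gas phase. Between the two ends of the path the same treatment yields a 39.0 kcal/mol reaction energy in electronic energy between the minima at the two ends of the path at M06-2X/def2-TZVP//B3LYP-D3(BJ)/def2-SVP in the gas phase.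

Turning to the remaining level, the calculation gives a barrier in electronic energy above the minimum at the reactant end of the path at ωB97M-V/def2-TZVP//B3LYP-D3(BJ)/def2-SVP in the gas phase that comes to 94.3 kcal/mol. Its balance between reactant and products is a 39.8 kcal/mol reaction energy in electronic energy between the minima at the two ends of the path at ωB97M-V/def2-TZVP//B3LYP-D3(BJ)/def2-SVP in the gas phase. What is shown concerns these three levels and this one saddle point only, and for the last comparison, set against B3LYP-D3(BJ)/def2-SVP, ωB97M-V/def2-TZVP//B3LYP-D3(BJ)/def2-SVP raises the barrier, counted from the minimum at the reactant end of the path, by 3.2 kcal/mol, both in electronic energy in the gas phase.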